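In `C[C@:5]1(c2ccc(C#N)cc2)[CH:3]=[CH:7][CH2:9][S:1]1(=O)=O>>C/[C:5](c1ccc(C#N)cc1)=[CH:3]/[CH:7]=[CH2:9].O=[S:1]=O`, C5-S1 and C9-S1 break, C5-C3 rises to a double bond, C7-C9 rises to a double bond, and C3-C7 drops to a single bond. Nothing new is joined here: the two bonds that break both sit on S1, and the other three bonds stay in place and change their order.

Now the reactant as drawn, `C[C@:5]1(c2ccc(C#N)cc2)[CH:3]=[CH:7][CH2:9][S:1]1(=O)=O`. Its ring has five atoms: S1, C5, C3, C7 and C9, closing back onto S1. S1 carries two oxygens, each drawn with a double bond. C5 is a fully substituted carbon: it holds S1, C3, a methyl group and a para-cyanophenyl ring, and it is drawn as a stereocentre. C3 and C7 are the two carbons of the ring double bond, each with one hydrogen. C9 is a plain methylene between C7 and S1. The two carbons that hold on to sulfur are therefore unlike each other: one bears two hydrogens, the other bears a methyl group and an aryl ring.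

Once both bonds at S1 are gone, the sulfur leaves with its two oxygens as `O=S=O`, and the four carbons C5, C3, C7 and C9 remain as the open chain `[CH2:9]=[CH:7]/[CH:3]=[C:5](/C)c1ccc(C#N)cc1`. That chain is a diene, with the methyl group and the aryl ring on its C5 end and a bare methylene at C9, and C5 is now an alkene carbon and no stereocentre. One molecule goes in and two come out. The question is what it costs to get over the saddle point that joins these structures.

Energies are electronic, at B3LYP-D3(BJ)/def2-SVP; the barrier is counted from the minimum at the reactant end of the path; each number in a solvent rests on single points at the gas-phase geometries and is set against the gas phase; 0.5 kcal/mol or less counts as about the same. The calculation finds a barrier of 17.9 kcal/mol in the gas phase. The cyano group sits at the para position of the aryl ring and stays unchanged in the diene. With the conductor-like model, acetonitrile raises the barrier by 1.1 kcal/mol; toluene raises it by 0.7 kcal/mol. The methyl group on C5 stays on that carbon in the diene. With SMD, acetonitrile raises the barrier by 1.2 kcal/mol; toluene raises it by 0.5 kcal/mol: the second counts as about the same as in the gas phase. For each solvent the two continuum models, the conductor-like one and SMD, give barriers within 0.5 kcal/mol of each other. Charges are IAO charges. The labelled atoms are S1, the ring sulfur; C5, the ring carbon bearing the methyl group and the aryl ring; C3 and C7, the two carbons of the ring double bond; and C9, the ring methylene; at these atoms C5-S1 and C9-S1 break, C5-C3 rises to a double bond, C7-C9 rises to a double bond, and C3-C7 drops to a single bond. Signs aside, the labelled atoms bear 0.61 e less charge at the transition state than at the reactant end of the path. Of every 100 steps computed alike whose labelled atoms bear over 0.10 e less charge, signs aside, at the transition state, acetonitrile in the conductor-like model lowers the barrier in 31, leaves it about the same in 35 and raises it in 34: this step is one of the 34 with the higher barrier; in SMD acetonitrile raises this step's barrier. With the geometries unchanged, a better level, ωB97M-V/def2-TZVP, gives this step a gas-phase barrier of 32.0 kcal/mol.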